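`Fc1ccccc1-[c:2]1[n:5][n:9][n:8](-c2ccccc2)[n:7]1`

The bonds at stake are C2-N5 and N8-N9, which break, and C2-N7 and N9-N5, which remain and change their order, in this reaction: `Fc1ccccc1-[c:2]1[n:5][n:9][n:8](-c2ccccc2)[n:7]1>>Fc1ccccc1[C:2]#[N+:7][N-:8]c1ccccc1.[N:5]#[N:9]`.

The step drawn here, read from left to right, is a loss of dinitrogen from a 2,5-disubstituted tetrazole to a nitrile imine.

What does the reactant look like? In `Fc1ccccc1-[c:2]1[n:5][n:9][n:8](-c2ccccc2)[n:7]1` the five-membered ring holds one carbon and four nitrogens, running from C2 through N5, N9, N8 and N7 and back to C2.

What sits at the reacting atoms? C2 carries a phenyl ring with a fluorine on the carbon next to the point of attachment. N8 carries an unsubstituted phenyl ring. N5, N9 and N7 carry nothing beyond their ring bonds. N7 lies between the two substituted atoms, bonded to both C2 and N8.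

Which connections are cut, and does any new one appear? Two bonds break and none forms: every pair of atoms bonded in the products is already bonded in the reactant. C2-N5 and N8-N9 are the two bonds that tie the pair N5 and N9 to the rest of the ring. Cutting both opens the ring and sets that pair free as a separate molecule.

What is new in the products? In `[N:5]#[N:9]` a triple bond joins N5 and N9. In `Fc1ccccc1[C:2]#[N+:7][N-:8]c1ccccc1` the five-membered ring is gone and a chain runs from C2 through N7 to N8. C2 now bears the fluorophenyl ring and a triple bond to N7. N7 bears a formal positive charge, and N8 bears a formal negative charge and the phenyl ring.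

Gas phase, electronic energies, barriers from the reactant at its lowest located minimum; the geometries come from B3LYP-D3(BJ)/def2-SVP.

37.7 kcal/mol at B3LYP-D3(BJ)/def2-SVP, 46.6 kcal/mol at ωB97M-V/def2-TZVP: this step's barrier moves by +8.9 kcal/mol between the two. Eight of ten of the 125 steps of its class computed alike show a move between +6.8 kcal/mol and +9.0 kcal/mol, with a median of +7.9 kcal/mol: this step lies inside that span. The barrier at B3LYP-D3(BJ)/def2-SVP with the class's median added came within 1.1 kcal/mol of the barrier at ωB97M-V/def2-TZVP in eight of ten or more of these steps: allow for as much on a next step of the class. On this step itself 37.7 kcal/mol with the median added gives 45.6 kcal/mol, 1.0 kcal/mol from the 46.6 kcal/mol at ωB97M-V/def2-TZVP: within that allowance.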